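What happens to this ring closure when the methoxy group on the carbonyl is replaced by an ethyl group?

Let us begin with the drawing, `COC(=O)[N-:8][N+:5](C)=[CH2:7].Br[C:2]#[CH:6]>>COC(=O)[N:8]1[N:5](C)[CH2:7][C:2](Br)=[CH:6]1`. In `[CH2:7]=[N+:5](C)[N-:8]C(=O)OC`, N8 carries the formal negative charge and a carbonyl group, while N5 carries the formal positive charge and a methyl group and is double-bonded to the methylene carbon C7. In `[CH:6]#[C:2]Br`, bromine sits on C2 and hydrogen on C6. C7-C2 forms and N8-C6 forms. C7-N5 drops to a single bond, and C2-C6 goes from triple to double in `COC(=O)N1C=C(Br)CN1C`.

The one change is the group on the carbonyl carbon: methoxy in one member, ethyl in the other, as in `[CH2:7]=[N+:5](C)[N-:8]C(=O)CC`. That carbonyl carbon is bonded to N8, so the varied group sits with one atom between it and a reacting atom.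

The forecaster reasoned that the methoxy oxygen would push its lone pair into the carbonyl and compete with N8 for it. It argued that the carbonyl would then drain less negative charge from N8 in the methoxy member. It expected N8 of that member to be more nucleophilic and the ethyl member to be a little less reactive. The forecaster thought the effect would be purely electronic. It expected the methoxy member to have the lower barrier, and it guessed a value for the gap between the two barriers.

Unless something else is named, an energy here is an electronic energy at ωB97M-V/def2-TZVP on geometries from B3LYP-D3(BJ)/def2-SVP in the gas phase, and a barrier is counted from the separated molecules. On the ranking of the two members, the blind forecast that the methoxy member would have the lower barrier holds: the barrier in electronic energy above the separated molecules at ωB97M-V/def2-TZVP//B3LYP-D3(BJ)/def2-SVP in the gas phase for the methoxy member, 5.9 kcal/mol, is lower than that for the ethyl member, 11.8 kcal/mol. The blind forecast of 1.2 kcal/mol for the gap by which the methoxy member would lie below the other, both barriers taken in electronic energy above the separated molecules at ωB97M-V/def2-TZVP//B3LYP-D3(BJ)/def2-SVP in the gas phase, came out 4.7 kcal/mol too small. As the calculation has it, the barrier in electronic energy above the separated molecules at ωB97M-V/def2-TZVP//B3LYP-D3(BJ)/def2-SVP in the gas phase of the ethyl member lies 5.9 kcal/mol above that of the methoxy member.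

Now look inside each transition state. Bond orders are Wiberg bond orders in the IAO basis and charges are IAO charges, at B3LYP-D3(BJ)/def2-SVP. The transition state is early in both members. The varied group hangs on the carbonyl at N8. The bonds to ask about are N8-C6, the one closing at that nitrogen, and then C7-C2. At the transition state of the methoxy member, C7-C2 and N8-C6 are about equally far along.

How evenly do the two bonds change in each member? The synchronicity at the transition state of the ethyl member, 0.86, is smaller than that at the transition state of the methoxy member, 0.95. On progress and charge, the two members are about the same in the mean share of their change in bond order that the two forming bonds have made, the charge on C7, the charge on N8, the charge on C2 and the charge on C6, all at the transition state.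

Where does each step end? The reaction energy in electronic energy between the separate, relaxed molecules of the two sides at ωB97M-V/def2-TZVP//B3LYP-D3(BJ)/def2-SVP in the gas phase for the methoxy member, -71.9 kcal/mol, is lower than that for the ethyl member, -68.3 kcal/mol. For a final look at the two barriers, the barrier in electronic energy above the separated molecules at B3LYP-D3(BJ)/def2-SVP in the gas phase for the ethyl member, 7.0 kcal/mol, is higher than that for the methoxy member, 1.0 kcal/mol.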